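`O=[N+]([O-])/[CH:6]=[CH:7]/[CH:3]=[CH2:1].O=C[CH:2]=[CH2:5]`

Student: My notes give one barrier for this cycloaddition, so how high is it when other levels are applied to the same structures?

Tutor: Let us start with the ring in which the bonds change. At the saddle point the reacting atoms C1, C3, C7, C6, C2 and C5 form a ring of six atoms, with an exo approach and the aldehyde carbonyl group s-cis to the C5-C2 double bond. Four of these carbons come from the nitro-substituted diene `O=[N+]([O-])/[CH:6]=[CH:7]/[CH:3]=[CH2:1]`, where the nitro group stands on C6 and C1 is the methylene end. The other two come from `O=C[CH:2]=[CH2:5]`, where the aldehyde group stands on C2 and C5 is the methylene end. Reading the drawn structures across to the product `O=C[C@H:2]1[C@H:6]([N+](=O)[O-])[CH:7]=[CH:3][CH2:1][CH2:5]1`, two new bonds appear: C1-C5 forms and C6-C2 forms. Inside the diene, C1-C3 drops to a single bond, C7-C6 drops to a single bond, and C3-C7 rises to a double bond. In the other partner, C5-C2 drops to a single bond. The product is a cyclohexene that carries the nitro group and the aldehyde group on neighbouring carbons.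

The saddle point and the minima on both sides were optimised at B3LYP-D3(BJ)/def2-SVP, and every other level is a single point on those structures. Before any number, a word on conventions: unless something else is named, an energy here is an electronic energy at B3LYP-D3(BJ)/def2-SVP in the gas phase, and a barrier is counted from the separated molecules.

What does the climb cost at the level that found the geometries, and what does the reaction give back? There the calculation finds a 9.9 kcal/mol barrier in electronic energy above the separated molecules at B3LYP-D3(BJ)/def2-SVP in the gas phase. Across to the product it finds a reaction energy in electronic energy between the separate, relaxed molecules of the two sides at B3LYP-D3(BJ)/def2-SVP in the gas phase that comes to -44.7 kcal/mol.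

What is left when the dispersion term is taken out? The single points then yield a 19.3 kcal/mol barrier in electronic energy above the separated molecules at B3LYP/def2-SVP//B3LYP-D3(BJ)/def2-SVP in the gas phase. On that term itself, at B3LYP-D3(BJ)/def2-SVP, in electronic energy, the D3(BJ) dispersion term lowers the barrier, counted from the separated molecules, by 9.4 kcal/mol. For the reaction as a whole the result is a reaction energy in electronic energy between the separate, relaxed molecules of the two sides at B3LYP/def2-SVP//B3LYP-D3(BJ)/def2-SVP in the gas phase that comes to -36.4 kcal/mol.

Now the next name on our list. Here the computed values are a 16.7 kcal/mol barrier in electronic energy above the separated molecules at ωB97X-D/6-311+G(d,p)//B3LYP-D3(BJ)/def2-SVP in the gas phase and a reaction energy in electronic energy between the separate, relaxed molecules of the two sides at ωB97X-D/6-311+G(d,p)//B3LYP-D3(BJ)/def2-SVP in the gas phase that comes to -46.4 kcal/mol. As for the shift, going from B3LYP-D3(BJ)/def2-SVP to ωB97X-D/6-311+G(d,p)//B3LYP-D3(BJ)/def2-SVP, in electronic energy in the gas phase, raises the barrier, counted from the separated molecules, by 6.8 kcal/mol.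

One level remains. For it we have a 17.4 kcal/mol barrier in electronic energy above the separated molecules at ωB97M-V/def2-TZVP//B3LYP-D3(BJ)/def2-SVP in the gas phase, beside a reaction energy in electronic energy between the separate, relaxed molecules of the two sides at ωB97M-V/def2-TZVP//B3LYP-D3(BJ)/def2-SVP in the gas phase that comes to -46.3 kcal/mol. Against the geometry's own level, going from B3LYP-D3(BJ)/def2-SVP to ωB97M-V/def2-TZVP//B3LYP-D3(BJ)/def2-SVP, in electronic energy in the gas phase, raises the barrier, counted from the separated molecules, by 7.5 kcal/mol.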